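Start with the groups at the reacting atoms in `CC[C:1]#[N+:2][CH2-:8].CC[CH:7]=[C:9](C)C>>CC[C:1]1=[N:2][CH2:8][C:9](C)(C)[C@H:7]1CC`: an ethyl group on C1, two hydrogens on C8, one hydrogen and an ethyl group on C7, two methyl groups on C9. As drawn, from left to right, this step is a 1,3-dipolar cycloaddition of a nitrile ylide to an alkene. The ylide `[CH2-:8][N+:2]#[C:1]CC` is a chain of C1, N2 and C8, with a triple bond between C1 and N2; N2 has the formal positive charge and C8 the formal negative one. The alkene `CC[CH:7]=[C:9](C)C` has its double bond between C7 and C9. Two bonds form: C1-C7 joins the ethyl-bearing end of the ylide to the ethyl-bearing alkene carbon, and C8-C9 joins the methylene end to the dimethyl carbon. C7-C9 drops to a single bond. In the product `CC[C:1]1=[N:2][CH2:8][C:9](C)(C)[C@H:7]1CC`, C1, N2, C8, C9 and C7 make a five-membered ring with a double bond between C1 and N2. The formal charges are gone, and C7 is drawn as a stereocentre. As its zero a barrier has the separated molecules; the barriers told here are electronic energies, all at B3LYP-D3(BJ)/def2-SVP; nothing was optimised in a solvent model: the gas-phase geometries are kept, and the energy in such a model is computed on them as they are. In the gas phase this step's barrier is 7.2 kcal/mol; in a conductor-like polarizable continuum model of toluene it is 8.4 kcal/mol: the change of medium shifts the barrier by +1.2 kcal/mol. With 166 steps of this class counted, the same change of medium shifts the barrier by +1.0 kcal/mol in the median, and by +0.5 kcal/mol to +1.5 kcal/mol in eight of ten; this step is one of the counted; it lies within that span. When a further step of the class is taken up, the class's rule gives that step's barrier in the conductor-like model of toluene as the one in the gas phase plus 1.0 kcal/mol; the margin on that is 0.5 kcal/mol, the span's greatest distance from the median; the margin is on the shift alone, not on how true the continuum model is. Taking this step as the case, 7.2 kcal/mol plus 1.0 kcal/mol is 8.2 kcal/mol, and the calculation in the conductor-like model of toluene has 8.4 kcal/mol; the gap, 0.2 kcal/mol, lies inside the margin; without the 1.0 kcal/mol of the rule the gap is 1.2 kcal/mol.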